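`[Pd+:3]<-1<-2(<-[P:4](C)(C)CC[P:6]1(C)C)([c:2]1ccccc1-c1cc(NC(C)=O)c3n(c(nn3)C)c1)<-[CH2:1]=[CH2:5]2>>[Pd+:3]<-12<-3(<-[P:6](CC[P:4]3(C)C)(C)C)<-[cH]3[c:2]1([CH2:5][CH2:1]2)c(ccc3)-c1cn2c(c(c1)NC(C)=O)nnc2C`. Take the far end of this drawing first, the acetamide. Its nitrogen sits on a six-membered ring that holds one nitrogen, and that ring shares an edge with a five-membered ring holding three nitrogens and a methyl group. From the six-membered ring, a single bond leads to a benzene ring. The ring carbon next to that junction is C2, and C2 is bonded to Pd3, which is where the walk ends. The ligands of Pd3 at the start include bis(dimethylphosphino)ethane. The last partner on Pd3 is the alkene C1-C5, held side-on. As drawn, the step is an insertion of an alkene into a bond between cationic palladium and an aryl carbon. In the drawing C2-C5 forms while Pd3-C5 breaks, Pd3-C2 loosens, Pd3-C1 becomes a σ bond and C1-C5 drops from a double to a single bond. The source of both geometries and energies is a neural network potential named OrbMol v2. The whole bears a single positive charge overall, with no counterion. On Pd3, C2 lies opposite P4 at the start and C1 opposite P6 at the end; rearranged forms were not examined. At the start the alkene already lies in the plane of the other ligands, and the cost of turning it from an upright form is not counted.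

The forecaster was given the drawing, the kind of step, the method and a note on the starting form, and no number. The forecaster read the metal as a cationic centre gripped by a compact, strongly donating chelate with a narrow bite, and judged that the alkene, already beside the aryl group, needed little reorganisation. It reasoned that aryl groups migrate readily, as the ipso carbon can use its ring π system to keep contact with the metal while the new bond forms. It judged that the positive charge made the alkene electrophilic, yet that the electron-rich phosphines held it firmly, and that the phosphine opposite the aryl carbon offered little help. The forecaster reasoned that the ortho heteroaryl group added some crowding but also twisted out of the plane, and that the methyl groups on phosphorus pushed very little, which together pointed to a middling barrier. For the end, it pictured a phenethyl-metal species whose vacant site was filled by a weak side-on arene contact, and it still counted on clear exothermicity from turning a π bond into a σ bond. It placed the saddle early to central, with the ipso carbon staying attached.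

What did the calculation find for the new bond? C2-C5 is 2.70 Å at the start, 2.02 Å at the saddle and 1.53 Å at the end. The forecast of 2.03 Å for C2-C5 in the transition state came out 0.01 Å too long. How far did the metal let go of the aryl carbon? At the start Pd3-C2 is 2.08 Å, at the transition state 2.16 Å. The guess for Pd3-C2 at the saddle, 2.10 Å, turned out 0.06 Å too short. And what became of the alkene carbon leaving the metal? At the start Pd3-C5 is 2.33 Å, at the transition state 2.33 Å, at the end 2.68 Å. The ring that moved stays on Pd3 at the end, side-on through C2 and its neighbour. Around the metal, the other distances moved as well. C1-C5 is 1.36 Å at the start, 1.43 Å in the transition structure and 1.53 Å at the end. Pd3-C1 moves from 2.11 Å at the saddle point to 2.06 Å at the end. Pd3-P4 is 2.35 Å at the start, 2.27 Å at the saddle and 2.22 Å at the end. At the start Pd3-P6 is 2.27 Å, at the saddle point 2.32 Å, at the end 2.37 Å. The angle C2-Pd3-C1 moves from 109° at the start to 91° at the saddle.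

OrbMol v2 was fitted to ωB97M-V/def2-TZVPD; a small network taught at that level on similar steps corrected its electronic energies. What does the step cost? Barriers are counted from the starting form, as gas-phase electronic energy, if nothing else is said. The step takes a climb of 10.6 kcal/mol in electronic energy to the saddle point. The barrier comes from a single starting conformer. The guess for the barrier in electronic energy, 15.0 kcal/mol, ended up 4.4 kcal/mol too high. Beside it stands 10.8 kcal/mol as the free energy of activation at 298 K and one atmosphere (Grimme's treatment of low modes). The thermal terms come from the uncorrected potential. In free energy at 298 K the end lies at -13.4 kcal/mol against the start. The step ends 14.0 kcal/mol below its start in electronic energy. That leaves 24.6 kcal/mol in electronic energy for the reverse step. For the end minus the start in electronic energy the guess, -14.0 kcal/mol, equals what was computed.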